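`N#CO[C@@H:10]([CH:5]=[CH2:7])[O:1][c:9]1[cH:6][cH:8][cH:11]c[cH:4]1`

C10 carries a hydrogen and three different groups: the oxygen that bears the cyano group, the alkene carbon C5, and O1, which ties it to C9 of a phenyl ring. C5 ends in the methylene carbon C7, and C9 has the ring carbons C6 and C4 as neighbours, each with a hydrogen. The reaction as drawn is `N#CO[C@@H:10]([CH:5]=[CH2:7])[O:1][c:9]1[cH:6][cH:8][cH:11]c[cH:4]1>>N#CO/[CH:10]=[CH:5]\[CH2:7][C@H:6]1[C:9](=[O:1])[CH:4]=C[CH:11]=[CH:8]1`.

Which atoms end up joined? Count along the chain from C7: C7, C5, C10, O1, C9, C6. The two ends of this chain are bonded in the product, where C6-C7 is the new bond. O1-C10, the bond in the middle of the chain, breaks, and the side chain leaves oxygen for carbon: a shift of the Claisen type.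

What becomes of the alkene? It moves one place along the chain. C5-C7 drops to a single bond and C10-C5 rises to a double bond, drawn with the cyano-bearing oxygen and C7 cis. O1 stays on C9 as the oxygen of a ketone.

What becomes of the phenyl ring? It stays a six-membered ring of carbon, now drawn as a cyclohexadienone. C6 holds its hydrogen and gains the side chain through C7, and the ketone stands at C9. C8-C11 is one of the two carbon-carbon double bonds left in the ring. C10 is a stereocentre in the reactant and an alkene carbon in the product, where the stereocentre is C6.

How do the reacting atoms stand at the saddle point? O1, C9, C6, C7, C5 and C10 form a ring there, in a boat shape, and C6-C8, C9-C4 and C8-C11 lie outside it.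

Each number in a solvent rests on single points at the gas-phase geometries, in electronic energy at B3LYP-D3(BJ)/def2-SVP, and is set against the gas phase; the barrier is counted from the minimum at the reactant end of the path; up to 0.5 kcal/mol counts as about the same.

For this step the calculation finds a barrier of 37.3 kcal/mol in the gas phase.

Acetonitrile lowers the barrier by 0.9 kcal/mol in the conductor-like model and lowers it by 0.7 kcal/mol in SMD.

Toluene lowers the barrier by 0.5 kcal/mol in the conductor-like model and lowers it by 0.4 kcal/mol in SMD: both count as about the same as in the gas phase.

Acetonitrile and toluene leave the barrier about where the other does, 0.4 kcal/mol apart, both in the conductor-like model.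

The charges are IAO charges.

The labelled atoms are O1, the oxygen between side chain and ring; C10, C5 and C7 of the side chain; and C9, C6, C4, C8 and C11 of the ring; at them C6-C7 forms, O1-C10 breaks, C9-O1, C10-C5 and C8-C11 rise to double bonds, and C5-C7, C6-C9, C6-C8 and C9-C4 drop to single bonds.

At the transition state the labelled atoms bear about as much charge, signs aside, as at the reactant end of the path.

In every 100 steps computed alike whose labelled atoms bear about as much charge, signs aside, at the transition state, acetonitrile in the conductor-like model lowers the barrier in 51, raises it in 16 and leaves it about the same in 33: this step belongs to the 51 with the lower barrier; in SMD acetonitrile lowers this step's barrier. With the geometries unchanged, a better level, ωB97M-V/def2-TZVP, gives this step a gas-phase barrier of 46.4 kcal/mol.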